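I start with the bonds in `CC[C:5](/[CH:8]=[N:6]/C1CCCC1)=[N+:7]=[N-:1]>>CC[c:5]1[cH:8][n:6](C2CCCC2)[n:1][n:7]1`. One bond has to form: N6-N1. Nothing on the drawing has to break. N1 is the terminal nitrogen of the diazo unit. N6 is the imine nitrogen, and it carries the cyclopentyl ring. I trace the chain: N1, N7, C5, C8, N6. Closing N6-N1 joins its two ends. The ring in the product has five atoms. C8-C5 gains double-bond character. N6-C8 drops to a single bond, and so does C5-N7. The ethyl group stays on C5, and the cyclopentyl ring stays on N6. The formal charges on N7 and N1 are gone in the product.

I have three questions. How high is the saddle point on this path? How far does that height move when I change the level on the same geometries? Where does the step end in energy?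

The step drawn here, read from left to right, is a ring closure of an alpha-diazoimine to a 1,2,3-triazole.

I fix my terms now: the setting, unless another is named: electronic energy, ωB97M-V/def2-TZVP//B3LYP-D3(BJ)/def2-SVP, the gas phase, with a barrier measured from the minimum at the reactant end of the path. The step has an 8.7 kcal/mol barrier in electronic energy above the minimum at the reactant end of the path at ωB97M-V/def2-TZVP//B3LYP-D3(BJ)/def2-SVP in the gas phase. I keep that figure as my starting point.

Next I hold the geometries fixed and change only the level. With the saddle point and the minima on both sides kept as optimised at B3LYP-D3(BJ)/def2-SVP, the barrier in electronic energy above the minimum at the reactant end of the path in the gas phase comes to 6.7 kcal/mol at B3LYP-D3(BJ)/def2-SVP, 7.6 kcal/mol at B3LYP/6-31G(d), 8.1 kcal/mol at PBE0-D3(BJ)/def2-TZVP and 8.7 kcal/mol at ωB97M-V/def2-TZVP. Now I take the shifts one at a time, each against the level that produced the geometries. For the first comparison, from B3LYP-D3(BJ)/def2-SVP to B3LYP/6-31G(d)//B3LYP-D3(BJ)/def2-SVP the barrier, counted from the minimum at the reactant end of the path, moves by 0.9 kcal/mol: the two values count as about the same; both barriers are in electronic energy in the gas phase. For the second, from B3LYP-D3(BJ)/def2-SVP to PBE0-D3(BJ)/def2-TZVP//B3LYP-D3(BJ)/def2-SVP the barrier, counted from the minimum at the reactant end of the path, rises by 1.4 kcal/mol; both barriers are in electronic energy in the gas phase.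

That leaves my last question, the far end of the path. I get a reaction energy of -24.9 kcal/mol in electronic energy between the minima at the two ends of the path at B3LYP-D3(BJ)/def2-SVP in the gas phase. The calculation gives a reaction energy of -29.3 kcal/mol in electronic energy between the minima at the two ends of the path at ωB97M-V/def2-TZVP//B3LYP-D3(BJ)/def2-SVP in the gas phase.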